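Look at this step with me, as the forecaster did: `C(F)(F)(CO[C@@]([O-:3])([NH2+:7]CCC)[C@@]1(CS(=O)(=O)[C@@H]2[C@H]1[C@H]2C(O)=O)N)F.[O:10]=[c:9]1cccc[nH:5]1>>[NH:7](CCC)[C@@](OCC(F)(F)F)([OH:3])[C@@]1(N)[C@H]2[C@@H](S(=O)(C1)=O)[C@@H]2C(=O)O.[OH:10][c:9]1cccc[n:5]1`. The forecaster thought of the pyridone as a molecule that gives with one end and takes with the other. The change drawn is a proton relay by way of 2-pyridone which converts a zwitterionic tetrahedral adduct into the neutral form.

What can you read off the drawing? O3 carries the negative formal charge and N7 the positive one, and both are attached to one carbon. In the reactants H5 is bonded to N5 and H7 to N7. In the products the former H5 is bonded to O3 and the former H7 to O10. So two bonds form, O3-H5 and H7-O10, and two break, N7-H7 and N5-H5.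

What would you reason from there? The forecaster reasoned that adjacent charges on one carbon would be very poorly stabilised. The forecaster argued that neutralising them should release far more energy than the pyridone's change of tautomer would cost.

And the hydrogens at the transition state? The forecaster judged O3 to be by far the strongest base present. H5 should therefore be largely transferred there, and the O3-H5 bond should be only modestly stretched. Once the pyridone began to resemble its anion, O10 should become strongly basic and should pull H7 from N7. The N7-H7 bond was expected to be lengthened and not fully broken.

How high should the barrier be? The forecaster thought it would be mainly the cost of adjusting the ring geometry and compressing the heavy-atom distances. The forecaster reasoned that thermal and zero-point corrections should shrink it further since the stretching modes of the transferring hydrogens would be lost.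

Now you can turn to the calculation. The origin of both energies and geometries is OrbMol v2 (a neural network potential). For the energies, the measure is gas-phase free energy (low modes treated after Grimme, at 298 K and 1 atm), from the reactant-side minimum, unless said otherwise; at the start of the path the molecules lie together as a single complex. The step has a barrier of 2.9 kcal/mol. As for the height, the blind guess of 3.0 kcal/mol for the barrier ended up 0.1 kcal/mol too high. A single starting conformer stands behind the barrier.

What do the optimised structures say about O3-H5? The product has O3-H5 at 0.99 Å at the path's end, and the saddle point has O3-H5 of length 1.20 Å at the transition state. The forecast of 1.20 Å for O3-H5 came out right to the printed digit.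

The same hydrogen H5 stands in N5-H5. The reactant has N5-H5 measuring 1.04 Å at the reactant end of the path, and the saddle point has an N5-H5 separation of 1.29 Å in the transition structure. What about the bond to O10? The product has H7-O10 of length 1.00 Å at the product end, and the saddle point has H7-O10 measuring 1.29 Å in the transition structure. O3-H5 at the transition state, 1.20 Å, is shorter than H7-O10, 1.29 Å.

Now you need a second measure: the Wiberg bond orders are those of GFN2-xTB. The saddle point carries an O3-H5 bond order of 0.44 in the transition state, an H7-O10 bond order of 0.36 and an N5-H5 bond order of 0.43. In the pyridone ring, the computation gives an O10-C9 bond order of 1.33.

That leaves N7-H7, which carries an N7-H7 bond order of 0.52. What are its lengths? The reactant has an N7-H7 separation of 1.05 Å at the start of the path, and the saddle point has N7-H7 at 1.21 Å in the transition state. The guess of 1.20 Å for N7-H7 came out 0.01 Å too short. The potential mimics ωB97M-V in def2-TZVPD. One shift fitted to DFT on like steps lowered the energy of the saddle point by three tenths of a kcal/mol.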